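`C[C:6]1(C)[C:5](=O)[O:8][C@@H:4]1C=O>>C[C:6](C)=[CH:4]C=O.O=[C:5]=[O:8]`

`C[C:6]1(C)[C:5](=O)[O:8][C@@H:4]1c1ccncc1>>C[C:6](C)=[CH:4]c1ccncc1.O=[C:5]=[O:8]`

Read from left to right, both reactions drawn here are of one class: each is a loss of carbon dioxide from a beta-lactone ([2+2] cycloreversion to an alkene).

What stays the same in both reactions is the ring and every bond that changes in it. Each reactant is a beta-lactone, a four-membered ring of three carbon atoms and one oxygen atom. In that ring, C5 is the carbonyl carbon, bonded to the ring oxygen O8 and to C6; C6 carries two methyl groups; and C4 is bonded to O8 and C6 and carries one hydrogen. In both members, C6-C5 and C4-O8 break. As drawn, C6-C4 rises to a double bond, and O8-C5 rises to a double bond. The one group that differs stands on C4: a formyl group in the formyl member, and in the 4-pyridyl member a pyridine ring joined through the ring carbon opposite its nitrogen. That group is bonded directly to a reacting atom, the carbon at which C4-O8 breaks. Neither the formyl group nor the pyridine ring has a bond that changes as drawn. The products of each member are carbon dioxide, which holds C5, O8 and the carbonyl oxygen, and an alkene in which C6 bears the two methyl groups and C4 bears the hydrogen and the group that differs.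

Which barrier is the lower is said only for gaps over 1.0 kcal/mol; the zero of both barriers is the reactant at its lowest located minimum; the numbers compared are electronic energies at B3LYP-D3(BJ)/def2-SVP; each structure is the one optimised in the gas phase, and the solvent model is laid on it by a single point.

In the gas phase one finds a barrier of 40.5 kcal/mol for the formyl member and of 39.3 kcal/mol for the 4-pyridyl member: the 4-pyridyl member has the lower one, by 1.2 kcal/mol.

The barriers in a conductor-like polarizable continuum model of toluene are 40.2 kcal/mol for the formyl member and 37.8 kcal/mol for the 4-pyridyl member, a gap of 2.4 kcal/mol with the 4-pyridyl member as the lower.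

The change from the gas phase to the conductor-like model of toluene moves the formyl member's barrier by -0.3 kcal/mol and the 4-pyridyl member's by -1.5 kcal/mol; taken as the 4-pyridyl member's barrier less the formyl member's, the gap is -1.2 kcal/mol in the gas phase and -2.4 kcal/mol in the conductor-like model of toluene, a move of 1.2 kcal/mol.

Over 196 counted pairs, made of 106 reactions of this class, 2.2 kcal/mol is the median size of a barrier's move and 0.8 kcal/mol that of a gap's; eight of ten gaps move by 1.6 kcal/mol or less; where the gap is called in the gas phase, in 151 pairs, the order holds in the conductor-like model of toluene in 145, turns in none and is too close to call in 6; the count holds this pair too.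

For a further pair of this class, the gap in the conductor-like model of toluene is estimated as the gap in the gas phase, plus or minus 1.6 kcal/mol in eight cases of ten; the barriers themselves move at least twice as far: 2.2 kcal/mol in the median against 0.8 kcal/mol; what is counted is how the change of medium carries through a pair, not the error of the continuum model.

With 1.2 kcal/mol, the move of this pair's gap lies within the 1.6 kcal/mol that eight of ten keep; the order of the two holds, with the 4-pyridyl member the lower in the gas phase as in the conductor-like model of toluene.

How often such an estimate holds was counted on some computed cases of the class; for further cases it may hold less often.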